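`C[C:6]#[N+:1][S-:8].C[C:2]1=[CH:9]CCCC1=O`

Start with the bonds, everyone, and keep the atom labels in front of you. Two bonds have to be made: C6-C9 and S8-C2. Nothing is broken outright, yet two bonds have to give up order: C9-C2, a double bond in the ring, drops to a single bond, and C6-N1, a triple bond as drawn, becomes a double bond.

Here is the reaction as drawn, with the reacting atoms labelled: `C[C:6]#[N+:1][S-:8].C[C:2]1=[CH:9]CCCC1=O>>C[C:6]1=[N:1][S:8][C@:2]2(C)C(=O)CCC[C@H:9]12`.

As drawn, from left to right, this step is a 1,3-dipolar cycloaddition of a nitrile sulfide to an alkene.

What do you have on the left? In `C[C:6]#[N+:1][S-:8]` a methyl group stands on C6, C6 is joined to N1, and N1 is joined to S8, with a positive formal charge on N1 and a negative one on S8. In `C[C:2]1=[CH:9]CCCC1=O` you see a six-membered carbon ring. C2 bears a methyl group and sits next to the carbonyl carbon, while C9 bears one hydrogen.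

And on the right? The product `C[C:6]1=[N:1][S:8][C@:2]2(C)C(=O)CCC[C@H:9]12` has a five-membered ring fused to the six-membered one. That new ring holds C6, N1, S8, C2 and C9. What about the formal charges? N1 and S8 carry none in the product. C2 keeps its methyl group, and C6 keeps its own.

Before we walk the path, two conventions. What follows is electronic energy at B3LYP-D3(BJ)/def2-SVP in the gas phase wherever nothing else is named, with each barrier counted from the complex of the two partners. By bond order is meant the Wiberg bond order in the IAO basis.

Where on the path does the transition state lie? The transition state comes at 27% of the stretch of the path in which the bonds change. Judged by how far the bond changes have come, the transition state is early.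

How high is the barrier? The calculation gives a barrier in electronic energy above the complex of the two partners at B3LYP-D3(BJ)/def2-SVP in the gas phase that comes to 10.2 kcal/mol. Beside it stands a barrier in electronic energy above the complex of the two partners at ωB97M-V/def2-TZVP//B3LYP-D3(BJ)/def2-SVP in the gas phase that comes to 13.8 kcal/mol.

Now follow the path, with your eye on C6-C9 and S8-C2. 26% into the stretch of the path in which the bonds change, the electronic energy at B3LYP-D3(BJ)/def2-SVP in the gas phase stands at 10.2 kcal/mol above the complex of the two partners; C6-C9 is 2.20 Å long (bond order 0.29), S8-C2 is 2.85 Å long (0.17).

Do C6-C9 and S8-C2 change together, or one after the other? Along the path S8-C2 lags behind C6-C9.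

Stay with S8 and C2 for the next point. 52% into the stretch of the path in which the bonds change, the electronic energy at B3LYP-D3(BJ)/def2-SVP in the gas phase stands at 0.8 kcal/mol above the complex of the two partners; C6-C9 is 1.79 Å long (bond order 0.74), S8-C2 is 2.68 Å long (0.44).

At 52% of that stretch the path is not yet at its end: the energy there lies 31.3 kcal/mol above the minimum at the product end of the path. The step as drawn comes with a reaction energy in electronic energy between the minima at the two ends of the path at B3LYP-D3(BJ)/def2-SVP in the gas phase that comes to -30.5 kcal/mol. With the geometries unchanged, a better level, ωB97M-V/def2-TZVP, gives this step a reaction energy of -40.2 kcal/mol.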